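Take the drawing on our board, `CCOC(=O)[C:4]1=[CH:2][CH:8]=[CH:1][C@@:9]1(C)[CH:6]=O>>CCOC(=O)[C@:4]1([CH:6]=O)[CH:2]=[CH:8][CH:1]=[C:9]1C`, and the first thought anyone has on seeing it. The forecaster thought at once of the formyl group travelling from one ring carbon to its neighbour.

The step drawn here, read from left to right, is a [1,5]-sigmatropic shift of an acyl group around a cyclopentadiene ring.

Let us read the drawing slowly. We have a ring of five carbons: C4, C2, C8, C1 and C9. On the left, C9 is the saturated ring carbon, and it carries a methyl group and the formyl group, whose carbon is C6. C4 is a ring alkene carbon and carries the ethyl ester group. On the right, the formyl group sits on C4 beside the ester group, and C9 is an alkene carbon that keeps its methyl group. So C6-C9 breaks and C6-C4 forms. In the ring, C4-C2 drops to a single bond, C2-C8 rises to a double bond, C8-C1 drops to a single bond, and C9-C1 rises to a double bond. One carbon-carbon single bond is traded for another.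

Now the forecaster's reasoning, from these drawings alone. The forecaster pictured a bicyclic arrangement at the saddle point, with C6 bridging C4 and C9. It reasoned that a formyl group is well suited to such a shift because its carbonyl pi system should overlap with the ring pi system in the bridging geometry. The forecaster judged that the s-trans path would give slightly less of this overlap, and it expected a barrier to match. The forecaster reasoned that the ester group would lose its conjugation with the diene once C4 is saturated. The methyl group would gain the alkene position, which should be the weaker stabilization. The forecaster concluded that the product should lie somewhat above the reactant. The saddle point should then shift a little toward the product, with C6-C4 a bit shorter than in a symmetric shift and C6-C9 a bit longer. The two distances should still stay close to each other, and the forecaster judged that the transition state would be central.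

Now we go to the calculation. The path runs in one stage, and the saddle point on it has a single imaginary frequency of 477i cm-1.

We want the height of that pass. For everything that comes next on the energy side, barriers are counted from the minimum at the reactant end of the path; unless something else is named they are given in electronic energy, in the gas phase, at B3LYP-D3(BJ)/def2-TZVP//B3LYP-D3(BJ)/def2-SVP. With the saddle point and the minima on both sides kept as optimised at B3LYP-D3(BJ)/def2-SVP, the barrier in electronic energy above the minimum at the reactant end of the path in the gas phase comes to 22.8 kcal/mol at B3LYP-D3(BJ)/def2-SVP, 23.4 kcal/mol at B3LYP-D3(BJ)/6-31G(d), 23.7 kcal/mol at M06-2X/6-311+G(d,p), 21.5 kcal/mol at PBE0-D3(BJ)/def2-SVP and 23.2 kcal/mol at B3LYP-D3(BJ)/def2-TZVP. The blind forecast of 26.0 kcal/mol for the barrier in electronic energy above the minimum at the reactant end of the path at B3LYP-D3(BJ)/def2-TZVP//B3LYP-D3(BJ)/def2-SVP in the gas phase came out 2.8 kcal/mol too high.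

Let us turn to the two bonds that carry the shift, beginning with the one that forms. At the saddle point the calculation has C6-C4 at 1.92 Å at the transition state. The forecast of 2.15 Å for C6-C4 came out 0.23 Å too long. The new bond ends up as C6-C4 at 1.55 Å at the product end of the path.

Now the bond that breaks. It begins as C6-C9 at 1.54 Å at the reactant end of the path, and the optimised saddle point has C6-C9 at 1.97 Å at the transition state. The forecast of 2.22 Å for C6-C9 came out 0.25 Å too long.

We can go beyond distances now. For the next stretch of the argument, the charges are IAO charges and the bond orders are of Wiberg's kind, in the IAO basis, at B3LYP-D3(BJ)/def2-SVP. What do these give at the saddle point? The two bonds at the migrating carbon stand at a C6-C4 bond order of 0.41 at the transition state and a C6-C9 bond order of 0.36. Around the ring we find a C9-C1 bond order of 1.37 and a C2-C8 bond order of 1.49. Beside them stand a C4-C2 bond order of 1.26 and a C8-C1 bond order of 1.38. The migrating carbon itself carries 0.27 e on C6 at the reactant end of the path and 0.28 e on C6 at the transition state.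

How far along the way is this structure? C6-C4 has made 44% of its change in bond order, and C6-C9 has made 62% of its change in bond order. On average the two forming and breaking bonds stand at 53% of their change in bond order. The same structure has a synchronicity of 0.83 at the transition state. The blind forecast that the transition state would be central holds: this is a central transition state.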